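`C1CC1[NH2+:7][BH3-:1].FC[CH:6]=[O:4]`

Notes to self on this step, so I can rebuild it later from the drawings alone. On the left sits an amine borane. B1 carries three hydrogens, H1 among them, and is bonded to N7. N7 carries two hydrogens, H7 among them, and a cyclopropyl group. As drawn, N7 has a formal plus charge and B1 a formal minus charge. The partner is a small aldehyde: C6 is double-bonded to O4, holds one hydrogen, and is joined to a methylene group that bears a fluorine.

The step as drawn: `C1CC1[NH2+:7][BH3-:1].FC[CH:6]=[O:4]>>C1CC1[NH:7][BH2:1].FC[CH2:6][OH:4]`.

As drawn, from left to right, this step is a transfer of two hydrogens from an amine borane to a carbonyl group.

Across the arrow, the former H1 sits on C6 on the right and the former H7 sits on O4. Two bonds form, H1-C6 and H7-O4. Two break, B1-H1 and H7-N7. C6-O4 drops to a single bond. On the right, B1 keeps two hydrogens and its bond to N7, N7 keeps one hydrogen and the cyclopropyl group, and neither atom shows a formal charge. C6 now holds two hydrogens, and O4 holds the former H7.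

Two conventions to keep straight for all that comes next. Unless something else is named, barriers are counted from the complex of the two partners and given in electronic energy, in the gas phase, at B3LYP-D3(BJ)/def2-SVP. Also, by bond order is meant the Wiberg bond order in the IAO basis, by charge the IAO charge.

Start with H7 and H1, and with the distances from each to its old and its new partner. 1% into the stretch of the path in which the bonds change, the electronic energy at B3LYP-D3(BJ)/def2-SVP in the gas phase stands at 3.3 kcal/mol above the complex of the two partners; H7-O4 is 1.79 Å long (bond order 0.07), H1-C6 is 2.06 Å long (0.07), H7-N7 is 1.03 Å long (0.82), B1-H1 is 1.24 Å long (0.89).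

Where does the transition state lie? The transition state lies at 42% of the stretch of the path in which the bonds change.

How high is that point? The calculation gives a barrier of 6.7 kcal/mol above the complex of the two partners, in electronic energy at B3LYP-D3(BJ)/def2-SVP in the gas phase. Right beside it stands a barrier of 11.2 kcal/mol above the complex of the two partners, in electronic energy at ωB97M-V/def2-TZVP//B3LYP-D3(BJ)/def2-SVP in the gas phase.

How far have the four bonds H7-O4, H1-C6, H7-N7 and B1-H1 come at the transition state? At the transition state the four forming and breaking bonds stand, on average, at 35% of their change in bond order; under 40% counts as early and over 60% as late, so it is early; the per cent of the stretch measures something else, the place on the way.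

And how do the two bonds at H7 compare at that same point? H7-O4 and H7-N7 are about equally far along at the transition state.

Same four bonds again, H7-O4, H1-C6, H7-N7 and B1-H1, further along the stretch. 50% into the stretch of the path in which the bonds change, the electronic energy at B3LYP-D3(BJ)/def2-SVP in the gas phase stands at 4.3 kcal/mol above the complex of the two partners; H7-O4 is 1.22 Å long (bond order 0.45), H1-C6 is 1.24 Å long (0.60), H7-N7 is 1.29 Å long (0.43), B1-H1 is 1.47 Å long (0.33).

At 50% of that stretch the path is not yet at its end: the energy there lies 23.8 kcal/mol above the minimum at the product end of the path. The calculation finds a -19.5 kcal/mol reaction energy between the minima at the two ends of the path, in electronic energy at B3LYP-D3(BJ)/def2-SVP in the gas phase.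

Do H7-O4 and H7-N7 change together or one after the other? Along the path H7-O4 and H7-N7 change together.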